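The drawing `Brc1ccc([C:3]([CH:6]=[C:4]=[O:7])=[O:5])cc1.CO[C:10]#[CH:9]>>CO[c:10]1[o:5][c:3](-c2ccc(Br)cc2)[cH:6][c:4](=[O:7])[cH:9]1` places a methoxy group on C10 and a hydrogen on C9 of the alkyne, and a para-bromophenyl group on the carbonyl carbon C3 of the other reactant. As drawn, from left to right, this step is a [4+2] cycloaddition of an alpha-oxoketene with an alkyne to a 4H-pyran-4-one.

The left side holds two molecules. One is `[O:7]=[C:4]=[CH:6][C:3](=[O:5])c1ccc(Br)cc1`, in which the ketone carbon C3 bears the oxygen O5 and the chain C6, C4, O7 forms the ketene unit, with one hydrogen on C6 and the oxygen O7 on C4. The other is `[CH:9]#[C:10]OC`, methoxyacetylene, whose triple bond is C10-C9 and whose C9 is the terminal carbon. The right side holds one molecule, `CO[c:10]1[cH:9][c:4](=[O:7])[cH:6][c:3](-c2ccc(Br)cc2)[o:5]1`, with a six-membered ring made up of O5, C3, C6, C4, C9 and C10. Two bonds are new on this side. O5-C10 joins the ketone oxygen to the alkyne carbon with the methoxy group, so C10 now carries two oxygens, O5 and the methoxy oxygen. C4-C9 joins the central ketene carbon to the alkyne carbon with the hydrogen. No bond breaks outright in the drawing. O5-C3 drops to a single bond, C3-C6 rises to a double bond, and C6-C4 drops to a single bond. C10-C9, a triple bond on the left, is a double bond on the right. In the ring, C4 is the carbonyl carbon with O7 outside the ring, and the para-bromophenyl group stands on C3, next to O5.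

Energies, geometries and harmonic frequencies alike come from B3LYP-D3(BJ)/def2-SVP, gas phase; both reaction energies are differences between the separate, relaxed molecules of the two sides, product side less reactant side; throughout this class two molecules become one. For this step the calculation gives a reaction energy of -75.8 kcal/mol in electronic energy and of -70.2 kcal/mol with zero-point energy: its correction is +5.6 kcal/mol. Joining two molecules into one turns part of their free motion into vibrations; each vibration holds zero-point energy even at absolute zero, and the product side carries more of that energy. Across all classes, over 22,029 computed steps in which two molecules become one (none larger than 28 non-hydrogen atoms), the corrections centre on a median of +4.5 kcal/mol, with four in five between +3.4 kcal/mol and +5.6 kcal/mol; a step of an unknown class can go by this: add 4.5 kcal/mol to its electronic reaction energy, give or take 1.1 kcal/mol. That count is mostly of cycloadditions, though, and a whole class of any kind can lie outside its margin. Within the class, over 277 counted steps, the correction has its median at +5.6 kcal/mol; +5.1 kcal/mol to +6.2 kcal/mol holds four of five; this step lies inside that range. On a further step of the class the estimate of the reaction energy with zero-point energy is its electronic reaction energy plus 5.6 kcal/mol, give or take 0.6 kcal/mol (how far that range reaches from its median); neither margin says how accurate a reaction energy is at this level: each measures the spread of the correction. Worked on this step, the rule by the count of molecules gives -71.3 kcal/mol; computed: -70.2 kcal/mol; 1.1 kcal/mol apart, inside the count's margin of 1.1 kcal/mol. The class's rule on this step: -75.8 kcal/mol plus 5.6 kcal/mol gives -70.2 kcal/mol, which is the computed value to the tenth; the nearer estimate is the class's.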